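In `CC[C@@H:3]1[CH:4]=[CH:9][CH:7]=[CH:2]1>>CC[C:3]1=[CH:4][CH:9]=[CH:7][CH2:2]1`, the bonds to be made and broken both involve one hydrogen: H3-C2 forms and H3-C3 breaks. The step drawn here, read from left to right, is a [1,5]-sigmatropic hydrogen shift.

The reactant is a ring of five carbons, C3, C4, C9, C7 and C2, closed by the C2-C3 bond. C3 is its one saturated ring atom, and it carries H3 and an ethyl group besides its ring bonds to C4 and C2. Each of the other four ring atoms carries one hydrogen. As drawn, C4-C9 and C7-C2 are the two double bonds of this ethyl-substituted cyclopentadiene, and the single bond C9-C7 joins them. C3 is drawn with a stereo mark, but it is not a stereocentre, as only the atom labels tell its two ring branches apart. The atom that receives H3 is C2, a direct ring neighbour of C3, and it bears no substituent.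

H3 is the one atom that changes its partner. No carbon-carbon bond forms or breaks, the ring stays intact, and C2-C3 is drawn single on both sides of the arrow. The ethyl group stays on C3. Around the ring, C3-C4 rises to a double bond, C9-C7 rises to a double bond, C4-C9 drops to a single bond and C7-C2 drops to a single bond.

The product is an isomer of the reactant with its double bonds at C3-C4 and C9-C7. C3 now bears the ethyl group and no hydrogen, and C2 is the saturated ring carbon, a methylene holding the former H3 and its original hydrogen. The product has no stereocentre as drawn.

Barriers from the reactant at its lowest located minimum, in electronic energy, in the gas phase, on geometries optimised at B3LYP-D3(BJ)/def2-SVP. This step's barrier is 24.6 kcal/mol at B3LYP-D3(BJ)/def2-SVP and 24.7 kcal/mol at ωB97M-V/def2-TZVP: it moves by +0.1 kcal/mol. The 502 steps of its class computed alike show +3.3 kcal/mol in the median for that change, eight of ten between +0.8 kcal/mol and +4.5 kcal/mol: this step lies under the lower end of that span. For a next step of this class computed alike: add the class's median to the barrier at B3LYP-D3(BJ)/def2-SVP and allow for 2.5 kcal/mol: so near the sum came to the barrier at ωB97M-V/def2-TZVP in eight of ten or more of these steps. On this step itself 24.6 kcal/mol with the median added gives 27.9 kcal/mol, 3.2 kcal/mol from the 24.7 kcal/mol at ωB97M-V/def2-TZVP: outside that allowance.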